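Which bonds have to change in `C[C:6]([CH:4]=O)=[CH2:1]>>C[C:6]#[CH:1].O=[CH2:4]`? C4-H1 forms, C1-H1 breaks and C6-C4 breaks, while C6-C1, drawn double on the left, is drawn triple on the right. Read off the structures, H1 starts on the terminal carbon C1 and ends on C4, the carbon that carries the oxygen. C4 departs with H1 and that oxygen as `C=O`, and C1 and C6 remain with the methyl group in `C#CC`.

What does a sceptic still need to know? The drawing settles where each atom goes, and it leaves the height of the pass open. At the saddle point the reacting atoms C1, C6, C4 and H1 form a ring of four atoms. The saddle point and the minima on both sides were optimised at B3LYP-D3(BJ)/def2-SVP, and each other level here is a single point on those geometries. Two questions stand. How far does the barrier differ from level to level? And how high is it at each one?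

What follows is electronic energy at B3LYP-D3(BJ)/def2-SVP in the gas phase wherever nothing else is named, with each barrier counted from the minimum at the reactant end of the path.

Take the differences ahead of the heights, one level at a time. For the level that keeps the basis set of the geometry's own level, set against B3LYP-D3(BJ)/def2-SVP, B3LYP/def2-SVP//B3LYP-D3(BJ)/def2-SVP moves the barrier, counted from the minimum at the reactant end of the path, by 0.3 kcal/mol, which counts as about the same, both in electronic energy in the gas phase. Next is the level whose name differs in both functional and basis set, and the same check applies: set against B3LYP-D3(BJ)/def2-SVP, M06-2X/def2-TZVP//B3LYP-D3(BJ)/def2-SVP lowers the barrier, counted from the minimum at the reactant end of the path, by 1.4 kcal/mol, both in electronic energy in the gas phase.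

A shift alone leaves the height unstated, and the second question is still waiting. What are the heights themselves? On the geometries optimised at B3LYP-D3(BJ)/def2-SVP, the saddle point's and those of the minima on both sides, the barrier in electronic energy above the minimum at the reactant end of the path in the gas phase comes to 98.0 kcal/mol at B3LYP-D3(BJ)/def2-SVP, 97.7 kcal/mol at B3LYP/def2-SVP and 96.6 kcal/mol at M06-2X/def2-TZVP.

One more thing needs checking: the other end of the path. The drawing gives the atoms found there and leaves the energy open. How far apart are the minima at the two ends, level by level? The geometry's own level gives a reaction energy of 48.1 kcal/mol in electronic energy between the minima at the two ends of the path at B3LYP-D3(BJ)/def2-SVP in the gas phase. Next comes a reaction energy of 46.9 kcal/mol in electronic energy between the minima at the two ends of the path at B3LYP/def2-SVP//B3LYP-D3(BJ)/def2-SVP in the gas phase. The remaining level gives a reaction energy of 43.5 kcal/mol in electronic energy between the minima at the two ends of the path at M06-2X/def2-TZVP//B3LYP-D3(BJ)/def2-SVP in the gas phase.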